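Bonds to make and break, by label, in `O=c1o[cH:4][cH:7][cH:9][cH:8]1.O=C/[CH:5]=[CH:3]/C(F)(F)F>>O=C[C@@H:5]1[C@@H:8]2C(=O)O[C@@H:4]([CH:7]=[CH:9]2)[C@H:3]1C(F)(F)F`: C8-C5 and C4-C3 form, and no bond breaks outright. The step drawn here, read from left to right, is a Diels-Alder reaction of a 2-pyrone with an alkene.

The pyrone is a six-membered ring of five carbons and one oxygen, with the chain C4, C7, C9, C8 closed by a lactone unit: the ring oxygen on C4, the carbonyl carbon on C8. Drawn with localised double bonds, it has C7-C4 and C8-C9 double and C9-C7 single. The alkene is an open chain with a double bond C5-C3, drawn trans. C5 bears a formyl group, C3 a trifluoromethyl group.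

Going over to the product, C5-C3 drops to a single bond, C7-C4 and C8-C9 each drop to a single bond, and C9-C7 rises to a double bond. New in the product is a six-membered carbocycle of C8, C5, C3, C4, C7 and C9, bridged across C4 and C8 by the lactone unit, which makes the whole a bicyclic lactone. All four reacting atoms are now saturated ring carbons with one hydrogen each, and C4 and C8 are the bridgeheads.

Electronic energies in the gas phase, barriers from the separated molecules; both levels on geometries from B3LYP-D3(BJ)/def2-SVP. 16.8 kcal/mol at M06-2X/def2-TZVP, 17.1 kcal/mol at ωB97M-V/def2-TZVP: this step's barrier moves by +0.3 kcal/mol between the two. Among the 180 steps of its class computed alike the median move is +0.1 kcal/mol; between -0.3 kcal/mol and +0.4 kcal/mol lie eight of ten: this step lies inside that span. In the median the class hardly moves, by +0.1 kcal/mol: what matters is the allowance; the barrier at ωB97M-V/def2-TZVP of a next step computed alike is estimated by its barrier at M06-2X/def2-TZVP with the class's median added, give or take 0.4 kcal/mol: of the steps counted, eight of ten or more bear that out. This step's own barriers, 16.8 kcal/mol at M06-2X/def2-TZVP and 17.1 kcal/mol at ωB97M-V/def2-TZVP, differ by 0.3 kcal/mol; the sum with the median, 16.9 kcal/mol, is 0.2 kcal/mol off, within the allowance. This step does not belong to the 180 steps counted.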